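What happens, bond by bond, in the step `CC(=O)OC[C:10]1=[CH:3][CH2:5][CH2:4][CH:12]=[C:6]1C.Cl[C:1]#[CH:2]>>CC(=O)OC[c:10]1[cH:3][cH:5][cH:4][cH:12][c:6]1C.Cl[CH:1]=[CH2:2]`, and how high is its barrier?

The ring of the left-hand hydrocarbon skeleton has six members and two double bonds as drawn, C10-C3 and C12-C6. C10 carries a methylene group that holds the ester group, and C6 carries a methyl group. The two remaining ring carbons, C5 and C4, are bonded to each other and are both methylene groups, with C5 next to C3 and C4 next to C12. H5 sits on C5 and H4 sits on C4. In the other molecule, C1 carries the chlorine and C2 carries a hydrogen.

As drawn, from left to right, this step is a transfer of two hydrogens from a cyclohexadiene to an alkyne, drawn as one step.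

Partner A is `CC(=O)OC[C:10]1=[CH:3][CH2:5][CH2:4][CH:12]=[C:6]1C`, which bears C3, C4, C5, C6, H4, C10, C12 and H5, and partner B is `[CH:2]#[C:1]Cl`, which bears C1 and C2.

Comparing the two sides of the drawing, H5-C5 and C4-H4 break, while H5-C2 and H4-C1 form. H5 thus ends on C2, the carbon without chlorine, and H4 ends on C1, the carbon with chlorine. C2-C1 is drawn triple on the left and double on the right, and the ring on the right is a benzene ring.

By bond order is meant the Wiberg bond order in the IAO basis, by charge the IAO charge, at B3LYP-D3(BJ)/def2-SVP.

Do these bonds change in one stage or in a sequence? Along the path the bonds change in one stage, and along the path H4-C1 and H5-C2 change together. Likewise, along the path C4-H4 and H5-C5 change together.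

What does the transition state look like? The breaking bonds start from H5-C5 measuring 1.10 Å at the reactant end of the path and C4-H4 measuring 1.11 Å, and the new bonds end with H5-C2 measuring 1.09 Å at the product end of the path and H4-C1 measuring 1.09 Å. Between these ends, the optimised saddle point has lengths of 1.57 Å for H5-C2 and 1.52 Å for H4-C1 and 1.23 Å for H5-C5 and 1.23 Å for C4-H4 at the transition state.

How far has the change gone there? The four forming and breaking bonds have made 31% of their change in bond order on average, and this is an early transition state.

Does each hydrogen stand in the same place between its two carbons? The bond order of H5-C2 at the transition state, 0.27, and that of H4-C1, 0.29, are about the same, and the bond order of H5-C5 at the transition state, 0.64, and that of C4-H4, 0.63, are about the same.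

Which partner gives electrons? Partner A has given up 0.15 e of charge at the transition state, and partner B has taken up 0.15 e of charge at the transition state.

How do the frontier orbitals of the two partners stand to each other? The gap from the HOMO of partner A to the LUMO of partner B at B3LYP-D3(BJ)/def2-SVP, 6.8 eV, and the gap from the HOMO of partner B to the LUMO of partner A at B3LYP-D3(BJ)/def2-SVP, 6.8 eV, are about the same.

How high is the barrier? The setting, unless another is named: free energy (harmonic, 1 atm), B3LYP-D3(BJ)/def2-TZVP//B3LYP-D3(BJ)/def2-SVP, the gas phase, with a barrier measured from the separated molecules. The calculation arrives at a barrier that comes to 32.8 kcal/mol above the separated molecules, in free energy (harmonic, 1 atm) at B3LYP-D3(BJ)/def2-TZVP//B3LYP-D3(BJ)/def2-SVP in the gas phase.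

What does it cost to bend each partner into shape? The 20.9 kcal/mol of electronic energy to distort partner A, the 15.1 kcal/mol of electronic energy to distort partner B and the electronic interaction energy of -14.3 kcal/mol between them add up to the barrier of 21.7 kcal/mol in electronic energy above the separated molecules at B3LYP-D3(BJ)/def2-SVP in the gas phase.

Where does the step end? It closes with a reaction energy of -60.0 kcal/mol between the separate, relaxed molecules of the two sides, in free energy (harmonic, 1 atm) at B3LYP-D3(BJ)/def2-TZVP//B3LYP-D3(BJ)/def2-SVP in the gas phase. On the same geometries the more reliable ωB97M-V/def2-TZVP puts this step's barrier 7.3 kcal/mol higher than B3LYP-D3(BJ)/def2-TZVP does.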